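Start with the groups on the reacting atoms. The reaction as drawn is `C[N+:3](=[CH2:2])[N-:7]C(=O)C(F)(F)F.C1CC1[CH:6]=[CH2:5]>>C[N:3]1[CH2:2][CH2:5][C@H:6](C2CC2)[N:7]1C(=O)C(F)(F)F`. N3 carries a methyl group and a formal positive charge, and it is double-bonded to the methylene carbon C2. Next to it stands N7, with a formal negative charge and the trifluoroacetyl group on it. On the alkene, C5 is a bare methylene end and C6 carries the cyclopropyl group.

The step drawn here, read from left to right, is a 1,3-dipolar cycloaddition of an azomethine imine to an alkene.

Two bonds form, C2-C5 and N7-C6, and the new ring has five atoms: N3, C2, C5, C6 and N7. In the same step, C2-N3 drops to a single bond, and so does C5-C6.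

The saddle point, endo in shape, and the minima on both sides were optimised at B3LYP-D3(BJ)/def2-SVP. Every other level here is a single point on those structures. How high is the barrier for these two molecules? And how far does that number differ from one level to the next, with the structures left as they are? What follows is electronic energy at B3LYP-D3(BJ)/def2-SVP in the gas phase, with each barrier counted from the separated molecules, wherever nothing else is named.

Begin with the level that keeps the functional of the geometry's own level and takes another basis set. In electronic energy in the gas phase, the change from B3LYP-D3(BJ)/def2-SVP to B3LYP-D3(BJ)/def2-TZVP//B3LYP-D3(BJ)/def2-SVP raises the barrier, counted from the separated molecules, by 5.3 kcal/mol. Then a second functional enters, with two basis sets. For the first of them, in electronic energy in the gas phase, the change from B3LYP-D3(BJ)/def2-SVP to M06-2X/6-311+G(d,p)//B3LYP-D3(BJ)/def2-SVP raises the barrier, counted from the separated molecules, by 5.3 kcal/mol. For the second, in electronic energy in the gas phase, the change from B3LYP-D3(BJ)/def2-SVP to M06-2X/6-31G(d)//B3LYP-D3(BJ)/def2-SVP raises the barrier, counted from the separated molecules, by 2.5 kcal/mol. A third functional remains, on the basis set of the geometry's own level. In electronic energy in the gas phase, the change from B3LYP-D3(BJ)/def2-SVP to ωB97X-D/def2-SVP//B3LYP-D3(BJ)/def2-SVP raises the barrier, counted from the separated molecules, by 2.7 kcal/mol.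

Now the barriers themselves. The calculation starts from a barrier that comes to 2.5 kcal/mol above the separated molecules, in electronic energy at B3LYP-D3(BJ)/def2-SVP in the gas phase. The other basis set for that functional gives a barrier that comes to 7.8 kcal/mol above the separated molecules, in electronic energy at B3LYP-D3(BJ)/def2-TZVP//B3LYP-D3(BJ)/def2-SVP in the gas phase. The second functional returns a barrier that comes to 7.8 kcal/mol above the separated molecules, in electronic energy at M06-2X/6-311+G(d,p)//B3LYP-D3(BJ)/def2-SVP in the gas phase. With its other basis set, the computed figure is a barrier that comes to 5.0 kcal/mol above the separated molecules, in electronic energy at M06-2X/6-31G(d)//B3LYP-D3(BJ)/def2-SVP in the gas phase. The third functional closes the series with a barrier that comes to 5.2 kcal/mol above the separated molecules, in electronic energy at ωB97X-D/def2-SVP//B3LYP-D3(BJ)/def2-SVP in the gas phase.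

A synthetic chemist also asks what the ring closure is worth in energy, from one side of the equation to the other. The geometry's own level gives a -43.6 kcal/mol reaction energy between the separate, relaxed molecules of the two sides, in electronic energy at B3LYP-D3(BJ)/def2-SVP in the gas phase. Its partner on the other basis set gives a -34.1 kcal/mol reaction energy between the separate, relaxed molecules of the two sides, in electronic energy at B3LYP-D3(BJ)/def2-TZVP//B3LYP-D3(BJ)/def2-SVP in the gas phase. The second functional returns a -45.0 kcal/mol reaction energy between the separate, relaxed molecules of the two sides, in electronic energy at M06-2X/6-311+G(d,p)//B3LYP-D3(BJ)/def2-SVP in the gas phase. Its other basis set gives a -50.3 kcal/mol reaction energy between the separate, relaxed molecules of the two sides, in electronic energy at M06-2X/6-31G(d)//B3LYP-D3(BJ)/def2-SVP in the gas phase. The third functional closes the series with a -51.9 kcal/mol reaction energy between the separate, relaxed molecules of the two sides, in electronic energy at ωB97X-D/def2-SVP//B3LYP-D3(BJ)/def2-SVP in the gas phase.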